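The one bond to be broken in `CC(C)(C)O[C:7]1=[CH:8][C:3](=O)[C@H:6]1C>>CC(C)(C)O/[C:7](=[CH:6]\C)[CH:8]=[C:3]=O` is C3-C6, and no bond has to be made between atoms that start out unbonded. The reactant is a ketone built on a four-membered ring that holds one carbon-carbon double bond. C3 is the carbonyl carbon, joined in the ring to C8 and C6. C8 carries one hydrogen and is double-bonded to C7. C7 bears a tert-butoxy group through its oxygen, and it is the ring neighbour of C6. C6 is a stereocentre as drawn, with a methyl group and one hydrogen. The product is an open chain: as C3-C6 breaks, the ring is lost. C3-C8 rises to a double bond, C8-C7 drops to a single bond and C7-C6 rises to a double bond. C3 now bears two double bonds, one to its oxygen and one to C8, and it ends the chain. C6 has given up its stereocentre for a new alkene with C7, drawn with the methyl group and the tert-butoxy oxygen on the same side.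

The numbers of 41 reactions of our own computing, each, as drawn, an electrocyclic ring opening of a cyclobutenone to a vinylketene, stand together on a card (a summary in numbers, counted over reactions of one class) of this reaction's class; without exception they start from a 4-methylcyclobutenone with a group at position 3; for each the path counted is the one that forms the new stereogenic double bond in the (Z) form. The setting: electronic energy, ωB97M-V/def2-TZVP//B3LYP-D3(BJ)/def2-SVP, the gas phase; a barrier is measured from the minimum at the reactant end of the path. 27.9 kcal/mol is the card's median barrier, and 27.0 kcal/mol to 31.3 kcal/mol holds eight of ten of its barriers. On its own members, one left out at a time, the card's estimate errs by 1.0 kcal/mol on the mean and stays within two kcal/mol for 83% of them. The other members' median gives this reaction 27.9 kcal/mol. For this reaction the calculation gives a barrier of 28.4 kcal/mol. Against the card's middle eight tenths this barrier lies inside the span. The estimate missed by 0.5 kcal/mol, too low; that is smaller than the card's mean error of 1.0 kcal/mol. At the saddle point, for C3-C6 the card's middle eight tenths run from 2.08 Å to 2.12 Å, the card's estimate is 2.09 Å, the calculated length 2.15 Å.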